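Notes to self on what "the barrier" means for one cycloaddition. Start with the drawn structures. The diene is `Cl[C:8]1=[CH:3]C[CH:4]=[CH:7]1`, a five-membered ring with one methylene carbon between C3 and C4. The chlorine sits on C8, an inner carbon of the diene, next to the reacting end C3. The alkene is `COC(=O)[CH:1]=[CH2:5]`, and its methyl ester group sits on C1, while C5 is a bare methylene end. Two bonds form, C3-C5 and C4-C1. C8-C7 rises to a double bond. C3-C8, C7-C4 and C5-C1 each drop to a single bond. The reacting atoms form a ring of six atoms at the saddle point, in the exo shape, with the ester carbonyl group s-cis to the reacting C5-C1 double bond, and the product is `COC(=O)[C@H]1C[C@H]2C[C@@H]1C=C2Cl`.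

Before any number, the blind view. The forecaster reasoned that the ester group pulls electron density out of the alkene and makes it a willing partner. The chlorine was expected to make the diene a slightly poorer donor, and the forecaster thought that this would push the barrier up somewhat. A cyclic diene locked in its reactive shape should keep the barrier low for this class of reaction. For the reaction energy, the forecaster reasoned that two sigma bonds are bought with two pi bonds, and it thought the bicyclic frame would take back only a small part of that gain.

Convention for everything below: the level is ωB97M-V/def2-TZVP//B3LYP-D3(BJ)/def2-SVP in the gas phase and the energies are given in electronic energy, unless something else is named; a barrier is counted from the separated molecules. For the climb to the saddle point the calculation gives a barrier of 12.0 kcal/mol in electronic energy above the separated molecules at ωB97M-V/def2-TZVP//B3LYP-D3(BJ)/def2-SVP in the gas phase. On the barrier, the blind forecast of 17.5 kcal/mol for the barrier in electronic energy above the separated molecules at ωB97M-V/def2-TZVP//B3LYP-D3(BJ)/def2-SVP in the gas phase lies 5.5 kcal/mol over the calculated value. The product side comes out with a -31.7 kcal/mol reaction energy in electronic energy between the separate, relaxed molecules of the two sides at ωB97M-V/def2-TZVP//B3LYP-D3(BJ)/def2-SVP in the gas phase. The blind forecast of -28.0 kcal/mol for the reaction energy in electronic energy between the separate, relaxed molecules of the two sides at ωB97M-V/def2-TZVP//B3LYP-D3(BJ)/def2-SVP in the gas phase lies 3.7 kcal/mol over the calculated value.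

Now the kind of energy, one rung at a time. With vibrations included at their ground level, I note a barrier of 14.1 kcal/mol in electronic energy with zero-point energy above the separated molecules at ωB97M-V/def2-TZVP//B3LYP-D3(BJ)/def2-SVP in the gas phase. The next rung is a barrier of 13.3 kcal/mol in enthalpy above the separated molecules at ωB97M-V/def2-TZVP//B3LYP-D3(BJ)/def2-SVP in the gas phase. The free-energy rung is a barrier of 27.3 kcal/mol in free energy (harmonic, 1 atm) above the separated molecules at ωB97M-V/def2-TZVP//B3LYP-D3(BJ)/def2-SVP in the gas phase. Reminder on the Grimme treatment: each vibration's entropy is placed between that of a harmonic oscillator and that of a free rotor, closer to the rotor the softer the vibration, while zero-point energy and enthalpy stay harmonic. With it the same saddle point has a barrier of 27.9 kcal/mol in free energy (low modes after Grimme, 1 atm) above the separated molecules at ωB97M-V/def2-TZVP//B3LYP-D3(BJ)/def2-SVP in the gas phase. Changing the standard state leaves a barrier of 26.0 kcal/mol in free energy (low modes after Grimme, 1 M) above the separated molecules at ωB97M-V/def2-TZVP//B3LYP-D3(BJ)/def2-SVP in the gas phase.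

Last, the starting point of the count. The two partners form a complex, and from there the calculation finds a barrier of 17.1 kcal/mol in electronic energy above the complex of the two partners at ωB97M-V/def2-TZVP//B3LYP-D3(BJ)/def2-SVP in the gas phase. The free-energy version from that zero is a barrier of 21.3 kcal/mol in free energy (harmonic, 1 atm) above the complex of the two partners at ωB97M-V/def2-TZVP//B3LYP-D3(BJ)/def2-SVP in the gas phase. At the level of the geometry, counted from the complex of the two partners the barrier in electronic energy at B3LYP-D3(BJ)/def2-SVP in the gas phase is 7.5 kcal/mol higher than counted from the separated molecules. One caution: in a basis of this size each partner borrows the other's basis functions once the two are close, which lowers the complex and the transition state by a few kcal/mol against the separated molecules (basis-set superposition).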